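The forecaster saw the structures, the list of bonds that change, the level and the medium. It saw no number of the calculation. The reaction in front of it was this one: `O=[C:4]1[CH:1]=[C:2](Cl)[C@@H:8]1Cl>>O=[C:4]=[CH:1]/[C:2](Cl)=[CH:8]\Cl`.

As drawn, from left to right, this step is an electrocyclic ring opening of a cyclobutenone to a vinylketene.

What can be read off the drawing? The reactant holds a ring of four carbon atoms, with one carbonyl group and two chlorines on it.

Around the ring the atoms run C4, C1, C2, C8 and back to C4. C4 is the carbonyl carbon, C1 carries a hydrogen, C2 carries a chlorine, and C8 carries a chlorine and a hydrogen. C4-C8 breaks, and the ring becomes an open chain. C4-C1 rises to a double bond, so C4 ends up as the central carbon of the ketene. C2-C8 rises to a double bond, and C1-C2 drops to a single bond.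

How hard should this opening be? The forecaster reasoned that the carbonyl carbon and the stabilised ketene should make this ring open more easily than a plain ring of four carbons. It expected further help from the two chlorines. It mistakenly took the chlorine on C8 to rotate outward and so lower the barrier, though in the drawn product that chlorine has rotated inward, and it reasoned that the chlorine on C2 should stabilise the developing diene character. The forecaster concluded that the barrier should stand below that of the plain ring.

What should the saddle point look like? The forecaster pictured C4-C8 as a stretched bond there, in a ring that would not yet have flattened into the open chain. It concluded that the transition state would stand centrally along the path.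

Now the calculation, and the question of the breaking bond. The optimised structures have a C4-C8 distance of 1.57 Å at the reactant end of the path and a C4-C8 distance of 2.15 Å at the transition state. The forecast of 2.10 Å for C4-C8 came out 0.05 Å too short, which counts as a hit.

How high is the climb to that saddle point? Energies are given in free energy (harmonic, 1 M) at ωB97M-V/def2-TZVP//B3LYP-D3(BJ)/def2-SVP in the gas phase, unless something else is named, and a barrier is counted from the minimum at the reactant end of the path. Going from the gas phase to the SMD (solvation model based on density) continuum model of toluene at B3LYP-D3(BJ)/def2-SVP, in electronic energy, raises the barrier, counted from the reactant at its lowest located minimum, by 1.6 kcal/mol. Going from the gas phase to a conductor-like polarizable continuum model of acetonitrile at B3LYP-D3(BJ)/def2-SVP, in electronic energy, raises the barrier, counted from the reactant at its lowest located minimum, by 1.9 kcal/mol. Going from the gas phase to the SMD (solvation model based on density) continuum model of acetonitrile at B3LYP-D3(BJ)/def2-SVP, in electronic energy, raises the barrier, counted from the reactant at its lowest located minimum, by 2.4 kcal/mol. As for the height itself, the barrier in free energy (harmonic, 1 M) above the minimum at the reactant end of the path in the gas phase, always with the saddle point and the minima on both sides as optimised at B3LYP-D3(BJ)/def2-SVP, comes to 27.4 kcal/mol at B3LYP-D3(BJ)/def2-SVP, 27.6 kcal/mol at B3LYP-D3(BJ)/6-31G(d), 31.9 kcal/mol at ωB97X-D/6-311+G(d,p), 32.7 kcal/mol at ωB97X-D/def2-SVP and 30.8 kcal/mol at ωB97M-V/def2-TZVP. The blind forecast of 27.0 kcal/mol for the barrier in free energy (harmonic, 1 M) above the minimum at the reactant end of the path at ωB97M-V/def2-TZVP//B3LYP-D3(BJ)/def2-SVP in the gas phase came out 3.8 kcal/mol too low.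

Where does the open chain lie relative to the ring? The calculation puts the step at a reaction energy of -3.4 kcal/mol in free energy (harmonic, 1 M) between the minima at the two ends of the path at ωB97M-V/def2-TZVP//B3LYP-D3(BJ)/def2-SVP in the gas phase.

One question remains, and it concerns the look of the saddle point. The bond orders are of Wiberg's kind, in the IAO basis and the charges are IAO charges, at B3LYP-D3(BJ)/def2-SVP. Along the path the bonds change in one stage. The two carbons of the breaking bond begin as C4 with a charge of 0.38 e at the reactant end of the path and C8 with a charge of -0.16 e. At the saddle point the same pair appears as C4 with a charge of 0.43 e at the transition state and C8 with a charge of -0.26 e. The breaking bond itself comes in with a C4-C8 bond order of 0.38. Beside it stand a C4-C1 bond order of 1.31, a C2-C8 bond order of 1.30 and a C1-C2 bond order of 1.40. C4-C8 stands at 61% of its change in bond order. The blind forecast that the transition state would be central does not hold: this is a late transition state.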